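Which bonds change in this step, and how far does its barrier depend on the calculation behind it? Start with the step as drawn, and with the groups on and next to its reacting atoms: `[H]/N=[C:6](\C)[N:4](N)C[C:9](O)=[O:1]>>[H]/N=[C:6](\C)[O:1][C:9]1(O)C[N:4]1N`. The steps of its class are taken from two public data sets and computed anew: those in which the same pattern of bonds between the same elements forms, breaks and changes in order.

The reactant is an open chain that ends in a carboxylic acid group. C9 is the carbon of that group: it bears a hydroxyl group and a double bond to O1, and its remaining bond goes to a methylene group. That methylene group links C9 to N4, a nitrogen with no hydrogen on it. N4 bears three groups: the methylene group, an amino group and C6. C6 is the carbon of an amidine unit, with N4 as one of its two nitrogens. It also bears a methyl group and a double bond to the second nitrogen, which carries one hydrogen. In the reactant, O1 is bonded to C9 and N4 to C6, and in the step N4 exchanges C6 for C9, while O1 keeps C9 and gains C6.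

Two bonds form and one breaks. N4-C9 forms, a new bond from the nitrogen to the acid carbon. C6-O1 forms, a new bond from the amidine carbon to the carbonyl oxygen. N4-C6 breaks. C9-O1 drops to a single bond. At the saddle point the reacting atoms N4, C6, O1 and C9 form a ring of four atoms.

New in the product is a three-membered ring of C9, N4 and the methylene carbon. C9 now bears the hydroxyl group and O1 beside its two ring bonds, N4 keeps its amino group, and O1 bridges C9 and C6, where the methyl group and the imine nitrogen remain.

Barriers from the minimum at the reactant end of the path, in electronic energy, in the gas phase, on geometries optimised at B3LYP-D3(BJ)/def2-SVP. +0.3 kcal/mol: by so much this step's barrier moves from M06-2X/def2-TZVP, 84.9 kcal/mol, to ωB97M-V/def2-TZVP, 85.2 kcal/mol. Its class, 96 steps computed alike, has a median of -0.6 kcal/mol for that change, with eight of ten from -2.4 kcal/mol to +0.5 kcal/mol: this step lies inside that span. Add the class's median to a barrier at M06-2X/def2-TZVP: in eight of ten or more of these steps the sum lay within 1.8 kcal/mol of the barrier at ωB97M-V/def2-TZVP; on a next step of the class allow for as much. On this step itself 84.9 kcal/mol with the median added gives 84.3 kcal/mol, 0.9 kcal/mol from the 85.2 kcal/mol at ωB97M-V/def2-TZVP: within that allowance; without the median added the miss is 0.3 kcal/mol; this step is itself among the 96 steps counted.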